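`CC(C)(C)[C:4]#[CH:9].C[B:7](Cl)[Cl:3]`

The question is what "the barrier" of one saddle point means for the step below, when that saddle point can be quoted as several different numbers.

One partner is an alkyne: C4 bears a tert-butyl group, and C9, at the open end of the triple bond, bears a single hydrogen. The other partner has boron at its centre: B7 bears a methyl group and two chlorines, and one of these chlorines is the labelled Cl3. The reaction as drawn is `CC(C)(C)[C:4]#[CH:9].C[B:7](Cl)[Cl:3]>>CC(C)(C)/[C:4](=[CH:9]/[Cl:3])[B:7](C)Cl`. The step drawn here, read from left to right, is a haloboration of an alkyne, boron and the halogen adding to one side over four centres. In the product, B7 sits on C4, beside the tert-butyl group, and Cl3 sits on C9, beside the hydrogen, while B7 keeps its methyl group and its other chlorine. Two bonds form, C4-B7 and C9-Cl3, and one breaks, B7-Cl3. C4-C9 is drawn as a triple bond on the left and as a double bond on the right.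

Three questions are open. How high is the saddle point of this step? From which starting point is that height counted? How does the height move with the level of theory and with the medium?

For the answer, unless the sentence names something else, read every energy as electronic energy at ωB97M-V/def2-TZVP on geometries from B3LYP-D3(BJ)/def2-SVP in the gas phase and every barrier as measured from the separated molecules. The calculation gives this step a barrier of 19.2 kcal/mol in electronic energy above the separated molecules at ωB97M-V/def2-TZVP//B3LYP-D3(BJ)/def2-SVP in the gas phase.

The two partners also form a complex at the reactant end of the path, and this minimum is a second starting point. The same saddle point carries a barrier of 23.6 kcal/mol in electronic energy above the complex of the two partners at ωB97M-V/def2-TZVP//B3LYP-D3(BJ)/def2-SVP in the gas phase. How far apart do the two zeros lie on the level used for the geometries? Counted from the complex of the two partners the barrier in electronic energy at B3LYP-D3(BJ)/def2-SVP in the gas phase is 6.6 kcal/mol higher than counted from the separated molecules. Keep basis-set superposition in mind: with a double-zeta basis, partners that sit close use each other's basis functions, so the complex and the saddle point both come out a few kcal/mol too low relative to the separated molecules.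

The next variable is the level of theory, with the structures held fixed. What does each level give for the same saddle point? On the geometries optimised at B3LYP-D3(BJ)/def2-SVP, the saddle point's and those of the minima on both sides, the barrier in electronic energy above the separated molecules in the gas phase comes to 15.4 kcal/mol at B3LYP-D3(BJ)/def2-SVP, 14.6 kcal/mol at B3LYP-D3(BJ)/6-31G(d), 12.4 kcal/mol at PBE0-D3(BJ)/def2-SVP, 21.1 kcal/mol at ωB97X-D/def2-TZVP and 19.2 kcal/mol at ωB97M-V/def2-TZVP.

Each of these can then be set against the level of the geometries. The first comparison keeps the functional and exchanges the basis set. With B3LYP-D3(BJ)/def2-SVP as the reference, B3LYP-D3(BJ)/6-31G(d)//B3LYP-D3(BJ)/def2-SVP moves the barrier, counted from the separated molecules, by no more than 0.8 kcal/mol, in electronic energy in the gas phase: the two values count as about the same. The second keeps the basis set and exchanges the functional. With B3LYP-D3(BJ)/def2-SVP as the reference, PBE0-D3(BJ)/def2-SVP//B3LYP-D3(BJ)/def2-SVP gives a barrier, counted from the separated molecules, that is 3.0 kcal/mol lower, in electronic energy in the gas phase. The third exchanges both. With B3LYP-D3(BJ)/def2-SVP as the reference, ωB97X-D/def2-TZVP//B3LYP-D3(BJ)/def2-SVP gives a barrier, counted from the separated molecules, that is 5.7 kcal/mol higher, in electronic energy in the gas phase.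

The medium comes last, with two solvents, each treated by two continuum models. The first solvent comes now. The barrier, counted from the separated molecules, moves by 1.0 kcal/mol on the way from the gas phase into a conductor-like polarizable continuum model of toluene, at B3LYP-D3(BJ)/def2-SVP, in electronic energy: the two values count as about the same. The barrier, counted from the separated molecules, moves by 0.4 kcal/mol on the way from the gas phase into the SMD (solvation model based on density) continuum model of toluene, at B3LYP-D3(BJ)/def2-SVP, in electronic energy: the two values count as about the same. The second solvent goes through the same two models. The barrier, counted from the separated molecules, falls by 2.0 kcal/mol on the way from the gas phase into a conductor-like polarizable continuum model of acetonitrile, at B3LYP-D3(BJ)/def2-SVP, in electronic energy. The barrier, counted from the separated molecules, falls by 1.6 kcal/mol on the way from the gas phase into the SMD (solvation model based on density) continuum model of acetonitrile, at B3LYP-D3(BJ)/def2-SVP, in electronic energy.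

Where does the step lead once the saddle point is passed? The step has a -8.5 kcal/mol reaction energy in electronic energy between the minima at the two ends of the path at B3LYP-D3(BJ)/def2-SVP in the gas phase. The same step shows a -7.0 kcal/mol reaction energy in electronic energy between the minima at the two ends of the path at ωB97M-V/def2-TZVP//B3LYP-D3(BJ)/def2-SVP in the gas phase.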